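How far apart do two kinds of calculation put the barrier of this step on one set of geometries, and what do I allow for on a next step of its class?

The groups on the reacting atoms come straight off the drawing, `COC(=O)[C:10]1=[C:1](C(F)F)[C@@H:9]2[CH:3]=[CH:6][C@H:4]1[CH2:7][CH2:8]2>>COC(=O)[c:10]1[c:1](C(F)F)[cH:9][cH:3][cH:6][cH:4]1.[CH2:7]=[CH2:8]`. The step drawn here, read from left to right, is a retro-Diels-Alder loss of an alkene from a bicyclooctadiene to an arene.

In the reactant, C10 bears the methyl ester group, attached through its carbonyl carbon, and its double-bond partner C1 bears the difluoromethyl group. Neither of these two atoms carries a hydrogen. C9 and C4 are the bridgeheads, each with one hydrogen, and three two-carbon bridges join them. One bridge is the substituted alkene C1-C10, with C1 on C9 and C10 on C4. The second is the unsubstituted alkene C3-C6, with C3 on C9 and C6 on C4. The third is the saturated C7-C8 bridge, made of two methylene groups, with C8 on C9 and C7 on C4. The difluoromethyl group thus stands next to bridgehead C9, and the ester group next to bridgehead C4.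

Two bonds break: C9-C8 and C4-C7, the links from the saturated bridge to the bridgeheads. C7-C8 rises to a double bond, and that bridge leaves as ethene, each of its carbons bearing two hydrogens. C9-C1, C9-C3, C10-C4 and C4-C6 gain double-bond character. C1-C10 and C3-C6, double as drawn, give up double-bond character. The six carbons C1, C10, C4, C6, C3 and C9 now form a benzene ring, with one hydrogen on each of C9, C3, C6 and C4, and the ester and difluoromethyl groups on the neighbours C10 and C1.

On geometries from B3LYP-D3(BJ)/def2-SVP throughout: electronic energies in the gas phase, with barriers from the reactant at its lowest located minimum. The barrier of this step: 31.2 kcal/mol at B3LYP/def2-SVP; 29.7 kcal/mol at B3LYP-D3(BJ)/def2-SVP; the move, -1.5 kcal/mol. Eight of ten of the 111 steps of its class computed alike show a move between -1.5 kcal/mol and -0.8 kcal/mol, with a median of -1.1 kcal/mol: this step lies at the lower edge of that span. A next step of this class computed alike: its barrier at B3LYP/def2-SVP plus the class's median, give or take 0.4 kcal/mol, is what to expect at B3LYP-D3(BJ)/def2-SVP: it held in eight of ten or more of these steps. For this step the sum is 30.1 kcal/mol and the barrier at B3LYP-D3(BJ)/def2-SVP 29.7 kcal/mol: 0.4 kcal/mol apart, within the allowance; with nothing added the two barriers lie 1.5 kcal/mol apart; this step is itself among the 111 steps counted.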